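The azide `C[Si](C)(C)C[N:5]=[N+:4]=[N-:2]` carries a trimethylsilylmethyl group on N5, the nitrogen at its substituted end; N4 stands in the middle of the nitrogen chain, and N2 at the far end bears no substituent. Its partner `C[C:9]1=[CH:3]C1` is a three-membered ring with a double bond between C9, which bears a methyl group, and C3, which bears one hydrogen; the third ring atom is a methylene carbon. The reaction as drawn is `C[Si](C)(C)C[N:5]=[N+:4]=[N-:2].C[C:9]1=[CH:3]C1>>C[Si](C)(C)C[N:5]1[N:4]=[N:2][C@@:9]2(C)C[C@@H:3]12`.

The step drawn here, read from left to right, is a 1,3-dipolar cycloaddition of an azide to an alkene.

Two new bonds must form, N5-C3 and N2-C9. The substituted nitrogen thus ends up on the carbon bearing hydrogen, and the unsubstituted nitrogen on the carbon bearing the methyl group. C3-C9 drops to a single bond, as does N5-N4. The product keeps the three-membered ring, now fused to a new five-membered ring of N5, N4, N2, C9 and C3. At the saddle point the reacting atoms form a ring of five atoms.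

The saddle point and the minima on both sides were optimised at B3LYP-D3(BJ)/def2-SVP, and every other level discussed here is a single point on those geometries. What follows concerns this one saddle point and its neighbouring minima, and nothing beyond them. What height does each level assign to the barrier, what reaction energy does each assign, and by how much does each barrier differ from the one at the geometry's own level?

Unless something else is named, an energy here is an electronic energy at B3LYP-D3(BJ)/def2-SVP in the gas phase and a barrier is counted from the separated molecules. Computed from the optimised structures, the step has a 9.8 kcal/mol barrier at B3LYP-D3(BJ)/def2-SVP in the gas phase, in electronic energy, above the separated molecules. The single point at the next level yields a 9.9 kcal/mol barrier at PBE0-D3(BJ)/def2-SVP//B3LYP-D3(BJ)/def2-SVP in the gas phase, in electronic energy, above the separated molecules. A further single point comes to a 13.8 kcal/mol barrier at ωB97X-D/def2-SVP//B3LYP-D3(BJ)/def2-SVP in the gas phase, in electronic energy, above the separated molecules. The last of the four levels gives a 17.8 kcal/mol barrier at M06-2X/def2-TZVP//B3LYP-D3(BJ)/def2-SVP in the gas phase, in electronic energy, above the separated molecules.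

What separates the two ends of the step? The calculation arrives at a -54.3 kcal/mol reaction energy at B3LYP-D3(BJ)/def2-SVP in the gas phase, in electronic energy, between the separate, relaxed molecules of the two sides. In the same sequence, next comes a -62.7 kcal/mol reaction energy at PBE0-D3(BJ)/def2-SVP//B3LYP-D3(BJ)/def2-SVP in the gas phase, in electronic energy, between the separate, relaxed molecules of the two sides. The third entry is a -61.6 kcal/mol reaction energy at ωB97X-D/def2-SVP//B3LYP-D3(BJ)/def2-SVP in the gas phase, in electronic energy, between the separate, relaxed molecules of the two sides. The sequence closes with a -52.5 kcal/mol reaction energy at M06-2X/def2-TZVP//B3LYP-D3(BJ)/def2-SVP in the gas phase, in electronic energy, between the separate, relaxed molecules of the two sides.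

Each barrier can now be set beside that of the geometry's own level, taking the levels in the same sequence. For the first single point, set against B3LYP-D3(BJ)/def2-SVP, PBE0-D3(BJ)/def2-SVP//B3LYP-D3(BJ)/def2-SVP moves the barrier, counted from the separated molecules, by 0.1 kcal/mol: the two values count as about the same; both barriers are in electronic energy in the gas phase. For the second, set against B3LYP-D3(BJ)/def2-SVP, ωB97X-D/def2-SVP//B3LYP-D3(BJ)/def2-SVP raises the barrier, counted from the separated molecules, by 4.0 kcal/mol; both barriers are in electronic energy in the gas phase. And for the third, set against B3LYP-D3(BJ)/def2-SVP, M06-2X/def2-TZVP//B3LYP-D3(BJ)/def2-SVP raises the barrier, counted from the separated molecules, by 8.0 kcal/mol; both barriers are in electronic energy in the gas phase.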